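`CC(=O)O/[CH:9]=[CH:6]\[CH:4]=[CH2:2].N#C[C:1]#[CH:5]>>CC(=O)O[C@@H:9]1[CH:6]=[CH:4][CH2:2][C:1](C#N)=[CH:5]1`

`CO/[CH:9]=[CH:6]\[CH:4]=[CH2:2].N#C[C:1]#[CH:5]>>CO[C@@H:9]1[CH:6]=[CH:4][CH2:2][C:1](C#N)=[CH:5]1`

The two reactions shown share their class: either one, taken from left to right as drawn, is a Diels-Alder reaction with an alkyne as the dienophile.

The alkyne with its cyano group on C1 and the four-carbon chain C2, C4, C6, C9 are common to both reactions. On the left-hand side of each stand two separate molecules: that alkyne, with C1-C5 drawn as a triple bond, and a chain with double bonds at C2-C4 and C6-C9, ending in a methylene group at C2 and substituted at C9. On the right-hand side of each stands one molecule, with a six-membered carbon ring running through C1, C2, C4, C6, C9 and C5. In both reactions two bonds form, C2-C1 and C9-C5, and these close the ring. C2-C4 drops to a single bond, as does C6-C9, and C4-C6 rises to a double bond. C1-C5 is drawn as a double bond on the right-hand side. The one group that is changed stands on C9: the acetoxy member carries an acetoxy group there, the methoxy member a methoxy group, each joined to C9 through its oxygen. C9 is itself an atom whose bonds change, so the group sits on such an atom on both sides: an end carbon of the chain on the left, a ring carbon bonded to C5 and C6 on the right.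

The four numbers rest on the structures optimised at B3LYP-D3(BJ)/def2-SVP, on which the harmonic frequencies are computed at the same level; a reaction energy is, for both members, the difference between the separate, relaxed molecules of the two sides, left-hand side subtracted from right-hand side; lower means further towards the negative; at 1.0 kcal/mol or less apart, two reaction energies are too close to call; only the kind of energy changes; level and medium stay B3LYP-D3(BJ)/def2-SVP and the gas phase; free energy is meant at 298.15 K, with each molecule as an ideal gas at 1 atm; both reactions join two molecules into one; the entropy lost with the free motion of two molecules enters only the free energy, with a plus sign.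

In electronic energy, -64.6 kcal/mol is computed as the reaction energy of the acetoxy member, -61.1 kcal/mol as that of the methoxy member, so that the acetoxy member lies 3.5 kcal/mol lower.

In free energy the reaction energy of the acetoxy member is -48.0 kcal/mol and that of the methoxy member -43.9 kcal/mol; the difference comes to 4.1 kcal/mol, and the lower value belongs to the acetoxy member.

Run the methoxy member's reaction forwards and the acetoxy member's backwards, on paper: the energy of that exchange is the methoxy member's reaction energy less the acetoxy member's.

On going from electronic energy to free energy the reaction energy of the acetoxy member shifts by +16.6 kcal/mol, the one of the methoxy member by +17.2 kcal/mol; with its sign, the difference is +3.5 kcal/mol before and +4.1 kcal/mol after the change, 0.6 kcal/mol apart.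

Within the class (112 counted pairs from 157 reactions), the median sizes are 16.8 kcal/mol for the shift of a reaction energy and 0.4 kcal/mol for the change of a difference; in eight pairs out of ten the change stays at 0.7 kcal/mol or less; 92 pairs can be ranked in electronic energy, and in free energy the ranking is unchanged in 90, reversed in none and lost, as too close, in 2; this pair was itself counted for the class.

For one more pair from the class, the difference in electronic energy serves as the estimate in free energy, to within 0.7 kcal/mol eight times out of ten; in 90 of the 92 ranked pairs the lower member stays the same; single reaction energies are shifted at least twice as much, 16.8 kcal/mol against 0.4 kcal/mol in the median; the 0.7 kcal/mol reflects how the differences scatter, not how accurate the harmonic treatment is.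

Carried over unchanged, this pair's difference would be off by 0.6 kcal/mol, within the 0.7 kcal/mol allowed; the ranking is the same both times: the acetoxy member lies lower in electronic energy and in free energy.

How often such an estimate holds was counted on some computed cases of the class; for further cases it may hold less often.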